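The isopropoxy member: `C=C/[CH:1]=[CH:6]\[CH:7]=[CH:3]/[CH2:2]OC(C)C>>C=C[CH2:1]/[CH:6]=[CH:7]\[CH:3]=[CH:2]\OC(C)C`. The cyclobutyl member: `C=C/[CH:1]=[CH:6]\[CH:7]=[CH:3]/[CH2:2]C1CCC1>>C=C[CH2:1]/[CH:6]=[CH:7]\[CH:3]=[CH:2]\C1CCC1`.

The two reactions shown share their class: either one, taken from left to right as drawn, is a [1,5]-sigmatropic hydrogen shift.

The single change between the two structures is the group on C2: an isopropoxy group, bonded through its oxygen, in the isopropoxy member, and a cyclobutyl group, bonded through a ring carbon, in the cyclobutyl member. The atom labels are the same in both, so one account covers the two. The left-hand side is an open chain with three carbon-carbon double bonds, ending in C2, a saturated carbon that carries H2 and the group. The right-hand side is an open chain of the same atoms in which C1 is the saturated carbon, carrying the former H2 and a vinyl group, and C2 is a double-bond carbon. New on the right is H2-C1; H2-C2 is lost. C2-C3 rises to a double bond, and so does C7-C6. C3-C7 drops to a single bond, and so does C6-C1. On both sides the group stands directly on C2, one of the atoms whose bonds change, four bonds along the chain from C1.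

Reaction energies are ranked with their signs, the more negative being the lower, and not ranked at 1.0 kcal/mol or less apart; either member's reaction energy is a difference between the reactant and the product, each at its lowest located minimum: right-hand side less left-hand side; reactants and products keep the structures optimised at B3LYP-D3(BJ)/def2-SVP, where their harmonic frequencies are computed as well; only the kind of energy changes; level and medium stay B3LYP-D3(BJ)/def2-SVP and the gas phase; zero-point correction means adding, for each molecule, the energy that its harmonic vibrations keep at absolute zero.

In electronic energy, -1.3 kcal/mol is computed as the reaction energy of the isopropoxy member, 4.9 kcal/mol as that of the cyclobutyl member; the two differ by 6.2 kcal/mol, with the isopropoxy member the lower.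

For the reaction energy in the zero-point-corrected energy the calculation returns -1.4 kcal/mol for the isopropoxy member and 4.4 kcal/mol for the cyclobutyl member; the isopropoxy member's reaction energy is the lower of the two, by 5.8 kcal/mol.

The cyclobutyl member's reaction energy less the isopropoxy member's equals the energy of an exchange on paper, in which the cyclobutyl member's reaction runs forwards and the isopropoxy member's backwards.

As the kind of energy changes, the isopropoxy member's reaction energy shifts by -0.1 kcal/mol, the cyclobutyl member's by -0.5 kcal/mol; the difference reads +6.2 kcal/mol in electronic energy and +5.8 kcal/mol in the zero-point-corrected energy and so changes by 0.4 kcal/mol.

In this class, where 206 pairs of 137 reactions are counted, the median shift of a reaction energy is 0.2 kcal/mol in size, the median change of a difference 0.1 kcal/mol; eight in ten differences change by 0.2 kcal/mol or less; for the 120 pairs that can be ranked in electronic energy, the ranking in the zero-point-corrected energy is the same in 112, reversed in none and too close to call in 8; this pair was itself counted for the class.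

For a pair of the class that was not counted, the difference in electronic energy serves as the estimate in the zero-point-corrected energy, to within 0.2 kcal/mol eight times out of ten; the ranking is kept in 112 of 120 ranked pairs; a difference changes by 0.1 kcal/mol in the median, a reaction energy on its own shifts by 0.2 kcal/mol: at least twice as much; whether the harmonic treatment is right in itself, these counts do not say.

The rule, applied to this pair, misses by 0.4 kcal/mol, outside the 0.2 kcal/mol allowed; the isopropoxy member stays the lower member, in electronic energy and in the zero-point-corrected energy.

How often such an estimate holds was counted on some computed cases of the class; for further cases it may hold less often.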